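What happens to the atoms when these two molecules react, and how high is the barrier on the way?

Let us start at the reactant end, with the reaction as drawn: `[CH:9]#[N+:7][NH-:2].Fc1ccccc1C[C:1]#[CH:3]>>Fc1ccccc1C[c:1]1[nH:2][n:7][cH:9][cH:3]1`. The step drawn here, read from left to right, is a 1,3-dipolar cycloaddition of a nitrile imine to an alkyne.

Take the left side atom by atom. In `[CH:9]#[N+:7][NH-:2]`, C9 carries one hydrogen and a triple bond to N7, N7 carries the formal positive charge, and N2, bonded to N7, carries the formal negative charge and one hydrogen. In `Fc1ccccc1C[C:1]#[CH:3]`, C1 and C3 share the triple bond; C3 carries one hydrogen, and C1 carries the methylene group that leads to the fluorine-bearing benzene ring. N7 sits between C9 and N2, so that chain of three atoms has two ends, and C1 and C3 are the two ends of the triple bond. Each end of the chain meets one alkyne carbon: C9 meets C3, and N2 meets C1.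

The right side, `Fc1ccccc1C[c:1]1[nH:2][n:7][cH:9][cH:3]1`, has a five-membered ring made of C1, N2, N7, C9 and C3. Two bonds form to close it: C9-C3 and N2-C1. In the drawn ring, C3, C9 and N2 each keep their hydrogen, and C1 keeps its methylene group. C3-C1 and C9-N7 are triple bonds on the left and ring bonds on the right, and N7-N2 is a ring bond there too.

What follows is electronic energy at B3LYP-D3(BJ)/def2-SVP in the gas phase, with each barrier counted from the complex of the two partners, wherever nothing else is named. Also, by bond order is meant the Wiberg bond order in the IAO basis, by charge the IAO charge. Along the path the bonds change in one stage.

Keep your eye on C9 and C3, and on N2 and C1: in the calculation, the point at 2% of the stretch of the path in which the bonds change has an electronic energy at B3LYP-D3(BJ)/def2-SVP in the gas phase of 7.2 kcal/mol above the complex of the two partners, with 2.57 Å for C9-C3 (bond order 0.08), 2.64 Å for N2-C1 (0.07).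

Where does the transition state lie? The transition state comes at 20% of the stretch of the path in which the bonds change.

How high is that point? The calculation finds a barrier of 10.5 kcal/mol in electronic energy above the complex of the two partners at B3LYP-D3(BJ)/def2-SVP in the gas phase. Beside it stands a barrier of 12.3 kcal/mol in electronic energy above the complex of the two partners at ωB97M-V/def2-TZVP//B3LYP-D3(BJ)/def2-SVP in the gas phase.

And how do the two forming bonds stand there? At the transition state the two forming bonds stand, on average, at 16% of their change in bond order; under 40% counts as early and over 60% as late, so it is early; the per cent of the stretch measures something else, the place on the way.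

Beyond the transition state, what lengths do C9-C3 and N2-C1 have? The point at 73% of the stretch of the path in which the bonds change has an electronic energy at B3LYP-D3(BJ)/def2-SVP in the gas phase of 49.9 kcal/mol below the complex of the two partners, with 1.57 Å for C9-C3 (bond order 1.07), 1.88 Å for N2-C1 (0.84).

At 73% of that stretch the path is not yet at its end: the energy there lies 54.9 kcal/mol above the minimum at the product end of the path. The step as a whole has a reaction energy that comes to -104.8 kcal/mol in electronic energy between the minima at the two ends of the path at B3LYP-D3(BJ)/def2-SVP in the gas phase.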